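`CC(=O)/[CH:3]=[N+:8](/C)[O-:9].CC(=O)O[CH:6]=[CH2:7]`

The ring of five reacting atoms at the saddle point, C3, N8, O9, C6 and C7, belongs to the reaction `CC(=O)/[CH:3]=[N+:8](/C)[O-:9].CC(=O)O[CH:6]=[CH2:7]>>CC(=O)O[C@@H:6]1[O:9][N:8](C)[C@@H:3](C(C)=O)[CH2:7]1`. As drawn, from left to right, this step is a 1,3-dipolar cycloaddition of a nitrone to an alkene.

The nitrone, `CC(=O)/[CH:3]=[N+:8](/C)[O-:9]`, supplies three of these atoms: C3, N8 and O9. As drawn, C3 and N8 are joined by a double bond, N8 and O9 by a single bond; N8 carries a formal positive charge and O9 a formal negative charge. The alkene, `CC(=O)O[CH:6]=[CH2:7]`, supplies the remaining two atoms, C6 and C7, joined by a double bond.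

The groups at these atoms are plain to read from the drawing. C3 bears one hydrogen and an acetyl group, attached through its carbonyl carbon. N8 bears a methyl group. C6 bears one hydrogen and an acetoxy group, attached through its ester oxygen. C7 is a methylene end, with two hydrogens and no other group. Each reactant therefore has a carbonyl group beside the reacting atoms, a ketone on the nitrone side and an ester on the alkene side, and neither carbonyl group has a bond among those that change.

Two bonds form in this step: C3-C7 and O9-C6. The acetyl-bearing carbon thus joins the methylene end, and the nitrone oxygen joins the carbon that bears the acetoxy group. C3-N8 drops to a single bond, and C7-C6 drops to a single bond. N8-O9 is drawn as a single bond on both sides of the arrow.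

The product is `CC(=O)O[C@@H:6]1[O:9][N:8](C)[C@@H:3](C(C)=O)[CH2:7]1`, whose ring runs through C6, O9, N8, C3 and C7. Its formal charges are gone. C6 now holds two oxygens, O9 and the ester oxygen of the acetoxy group, along with C7 and one hydrogen. C3 holds N8, C7, the acetyl group and one hydrogen. C7 is a ring methylene between C3 and C6, and N8 keeps its methyl group. Both C3 and C6 are drawn with a defined configuration. The transition state of this step is endo, and in it the carbonyl of the acetyl group on C3 lies s-trans to the C3-N8 double bond.

A bond's progress is the share made of its change in Wiberg bond order from end to end of the path; the energies, electronic, in the gas phase, at B3LYP-D3(BJ)/def2-SVP, count from the complex of the two partners. The step has a barrier of 19.5 kcal/mol and a reaction energy of -20.1 kcal/mol. The saddle point in numbers: C3-C7 2.11 Å (bond order 0.43) and O9-C6 2.09 Å (bond order 0.35). On the mean the two forming bonds have come 40% of their way at the saddle point; the 415 steps of its class computed alike show a median of 39%, eight of ten between 30% and 42%: this step lies inside that span. Up to a reaction energy of -20.9 kcal/mol, their median, these steps make up the more downhill half, with saddle points at a median of 37%; the other half at 41%: in this class the bonds have come less far at the saddle points of the more downhill steps; this step is of the less downhill half. Its class beside two others computed alike, in the order of their median reaction energies; each gives that median and the median of how far the bonds have come at the saddle points: a 1,3-dipolar cycloaddition of an azide to an alkyne, 145 steps: -66.6 kcal/mol, 22%; this step's class, 415 steps: -20.9 kcal/mol, 39%; a Cope rearrangement, 509 steps: -2.0 kcal/mol, 49%. Eight of ten or more of the steps of this step's class keep within 9 points of its median; allow for as much on a next step of the class; less far the more downhill that next step is.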